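On seeing the structures, the forecaster thought of a ring opening in which a proton travels along with the breaking bond. What can be read from the drawing itself? The reactant `C[C@H]1C[N@@H+]1/N=C(/[O-])O` holds a three-membered ring made of two carbons and a positively charged nitrogen, and that nitrogen carries a hydrogen and a second nitrogen outside the ring. The labelled form is `C[C@H]1[CH2:2][N@@H+:7]1/[N:3]=[C:9](/[O-])O`. In the product `CC([CH3:2])/[N:7]=[N:3]\[C:9](=O)O` the ring is gone. C2-N7 breaks, N7-H7 breaks, and C2-H7 forms, so the ring methylene ends as a methyl group. As drawn, N3-N7 rises to a double bond and C9-N3 drops to a single bond, while the negatively charged oxygen becomes a carbonyl oxygen.

How high should the barrier be? The forecaster reasoned that opening the small ring, cancelling the two formal charges and building a conjugated product would all push the step forward. Against this, the forecaster argued that moving a hydrogen across the edge of a bond that is itself breaking should be costly. It thought that the acidity of the hydrogen on nitrogen and a carbanion-like C2 would soften that cost, so it expected a barrier below that of an unassisted shift of this kind. What about the geometry? The forecaster reasoned that the ring bond would have to stretch considerably before C2 could accept the hydrogen. The new bond to hydrogen was expected to be still long, since the forecaster pictured the hydrogen roughly midway between the two atoms at the saddle point. With both coordinates partly advanced, the forecaster judged that the transition state would be central.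

Now to what has to be known, one item at a time, beginning with the ring bond. How long is it to start with, and how long at the saddle point? The optimised structures have C2-N7 measuring 1.50 Å at the reactant end of the path and then C2-N7 measuring 2.13 Å at the transition state. On this stretch, the forecast of 2.00 Å for C2-N7 is 0.13 Å shorter than the calculated value and counts as a hit.

The next question is where the hydrogen stands. It starts on nitrogen, with N7-H7 measuring 1.02 Å at the reactant end of the path, and the saddle point shows N7-H7 measuring 1.18 Å at the transition state. What is its distance to carbon? The calculation finds C2-H7 measuring 1.63 Å, against C2-H7 measuring 1.10 Å at the product end of the path. The blind forecast of 1.45 Å for C2-H7 at the transition state is 0.18 Å shorter than the calculated value. At the saddle point the hydrogen stands nearer to nitrogen than the roughly midway position that the forecaster pictured.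

Lengths alone do not say how far a bond has changed, and a second measure is needed. For it, the charges are IAO charges and the bond orders are of Wiberg's kind, in the IAO basis, at B3LYP-D3(BJ)/def2-SVP. By that measure C2-N7 has made 64% of its change in bond order at the transition state, while C2-H7 has made 28% of its change in bond order and N7-H7 has made 30% of its change in bond order. Which of the two breaking bonds keeps its hold at this point? Here the bond order of N7-H7 at the transition state, 0.62, is larger than that of C2-N7, 0.32. The bond between the two nitrogens is at a bond order of 1.55 for N3-N7 at the transition state, and its neighbour shows a bond order of 1.08 for C9-N3. Does C2 take up charge on the way? In the computed charges there is C2 with a charge of -0.18 e at the reactant end of the path and C2 with a charge of -0.38 e at the transition state. As for the sequence, along the path C2-H7 lags behind C2-N7, and along the path N7-H7 and C2-H7 change together. Is there a resting point in between? In the calculation the path runs in two stages through a single transition state, with no minimum between them. The bonds have a synchronicity of 0.71 at the transition state, and on average the three forming and breaking bonds stand at 41% of their change in bond order at the transition state. Regarding the place of the saddle point on the way, the blind forecast that the transition state would be central holds: the transition state is central.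

There remains the energy, and a convention must be fixed for it: what follows is electronic energy at ωB97M-V/def2-TZVP on geometries from B3LYP-D3(BJ)/def2-SVP in the gas phase wherever nothing else is named, with each barrier counted from the minimum at the reactant end of the path. What lies at the other end? The step comes with a reaction energy of -29.8 kcal/mol in electronic energy between the minima at the two ends of the path at ωB97M-V/def2-TZVP//B3LYP-D3(BJ)/def2-SVP in the gas phase. How much does the height depend on the method? The geometry level alone yields a 23.9 kcal/mol barrier in electronic energy above the minimum at the reactant end of the path at B3LYP-D3(BJ)/def2-SVP in the gas phase. A second functional returns a 35.4 kcal/mol barrier in electronic energy above the minimum at the reactant end of the path at M06-2X/def2-TZVP//B3LYP-D3(BJ)/def2-SVP in the gas phase. The value to be judged is a 33.2 kcal/mol barrier in electronic energy above the minimum at the reactant end of the path at ωB97M-V/def2-TZVP//B3LYP-D3(BJ)/def2-SVP in the gas phase. Set against it, the blind forecast of 32.0 kcal/mol for the barrier in electronic energy above the minimum at the reactant end of the path at ωB97M-V/def2-TZVP//B3LYP-D3(BJ)/def2-SVP in the gas phase lies 1.2 kcal/mol under the calculated value and counts as a hit.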